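What does it cost to carry the molecule on the left over to the two on the right in `CCC[N:4]1[CH2:7][C:6](C)(C)[C:5]1=O>>CCC[N:4]=[C:5]=O.C[C:6](C)=[CH2:7]`?

The step drawn here, read from left to right, is a [2+2] cycloreversion of a beta-lactam to an alkene and an isocyanate.

Start with what the drawing demands. The reactant is a four-membered ring. Its four ring atoms are N4, C5, C6 and C7. N4 carries a propyl group, C5 carries the carbonyl oxygen, C6 carries two methyl groups, and C7 is a methylene. Two ring bonds have to break, C6-C5 and C7-N4, and no new bond between separate atoms is drawn. C6-C7 rises to a double bond in the alkene, and N4-C5 rises to a double bond in the isocyanate. So several things must be known. Do the two breaking bonds give way to the same degree? Does the path stop at an intermediate? Where does the top of the climb lie between the two ends?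

Begin with the lengths. The reactant has C6-C5 at 1.55 Å at the reactant end of the path and C7-N4 at 1.46 Å. And at the top of the climb? The calculation finds C6-C5 at 1.92 Å and C7-N4 at 2.22 Å at the transition state.

Lengths of two different bonds are hard to set side by side, and bond orders help here: charges are IAO charges and bond orders are Wiberg bond orders in the IAO basis, at B3LYP-D3(BJ)/def2-SVP. Now the bond order of C6-C5 at the transition state, 0.42, is larger than that of C7-N4, 0.23. Which of the two has gone further? C6-C5 stands at 53% of its change in bond order at the transition state, and C7-N4 stands at 77% of its change in bond order. Put as a plain statement, at the transition state, C7-N4 is further along than C6-C5.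

And the two bonds that gain double-bond character? The structure there has C6-C7 with a bond order of 1.36 at the transition state and N4-C5 with a bond order of 1.57.

Does N4 collect charge as it parts from C7? The molecule starts with a charge of -0.19 e on N4 at the reactant end of the path and reaches a charge of -0.42 e on N4 at the transition state.

Where between the two ends does this structure stand? The two breaking bonds have made 65% of their change in bond order on average, and this is a late transition state. Is there a stop on the way? Along the path the bonds change in one stage.

That leaves the cost asked about at the start. Unless something else is named, an energy here is a free energy (harmonic, 1 atm) at ωB97M-V/def2-TZVP on geometries from B3LYP-D3(BJ)/def2-SVP in the gas phase and a barrier is counted from the reactant at its lowest located minimum. This step costs a barrier that comes to 57.1 kcal/mol in free energy (harmonic, 1 atm) above the reactant at its lowest located minimum at ωB97M-V/def2-TZVP//B3LYP-D3(BJ)/def2-SVP in the gas phase.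

Where does the step end? It ends with a 0.6 kcal/mol reaction energy in free energy (harmonic, 1 atm) between the separate, relaxed molecules of the two sides at ωB97M-V/def2-TZVP//B3LYP-D3(BJ)/def2-SVP in the gas phase.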